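I start with what is drawn. The diene is `Cl[C:5]([CH:3]=[CH2:1])=[CH2:6]`. A chlorine sits on C5, an inner carbon of the four-carbon chain. C1 and C6 are the two methylene ends. C3 carries only a hydrogen.

The other molecule is `NC(=O)[CH:8]=[CH2:2]`. The primary amide group hangs on C8. C2 is a bare methylene end.

Now I join them. The product is `NC(=O)[C@H:8]1[CH2:1][CH:3]=[C:5](Cl)[CH2:6][CH2:2]1`, a six-membered carbon ring. C1-C8 forms. C6-C2 forms. That puts the amide carbon C8 next to C1, and C2 next to C6. Inside the diene, C1-C3 drops to a single bond and C5-C6 drops to a single bond. C3-C5 rises to a double bond, and the chlorine stays on it. C8-C2 drops to a single bond. I count two new bonds.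

What does the saddle point look like? The reacting atoms form a ring of six atoms there. The approach is exo and the diene is s-cis. I take that and move on.

How high is the climb? I need a convention before any energy: barriers are counted from the separated molecules; unless something else is named they are given in electronic energy, in the gas phase, at B3LYP-D3(BJ)/def2-SVP. This is also the level at which the saddle point and the minima on both sides were optimised. For this step I get a barrier in electronic energy above the separated molecules at B3LYP-D3(BJ)/def2-SVP in the gas phase that comes to 10.0 kcal/mol. Beside it stands a reaction energy in electronic energy between the separate, relaxed molecules of the two sides at B3LYP-D3(BJ)/def2-SVP in the gas phase that comes to -47.8 kcal/mol.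

How does the number differ at the other levels? Each of them is a single point on those same optimised structures. I take them by name.

I keep the functional's name and change the basis set. The calculation finds a barrier in electronic energy above the separated molecules at B3LYP-D3(BJ)/def2-TZVP//B3LYP-D3(BJ)/def2-SVP in the gas phase that comes to 13.2 kcal/mol. As for the shift, set against B3LYP-D3(BJ)/def2-SVP, B3LYP-D3(BJ)/def2-TZVP//B3LYP-D3(BJ)/def2-SVP raises the barrier, counted from the separated molecules, by 3.2 kcal/mol, both in electronic energy in the gas phase. The two sides are separated by a reaction energy in electronic energy between the separate, relaxed molecules of the two sides at B3LYP-D3(BJ)/def2-TZVP//B3LYP-D3(BJ)/def2-SVP in the gas phase that comes to -40.5 kcal/mol.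

Next name on my list. Here comes a barrier in electronic energy above the separated molecules at PBE0-D3(BJ)/def2-TZVP//B3LYP-D3(BJ)/def2-SVP in the gas phase that comes to 10.1 kcal/mol. For the shift, set against B3LYP-D3(BJ)/def2-SVP, PBE0-D3(BJ)/def2-TZVP//B3LYP-D3(BJ)/def2-SVP moves the barrier, counted from the separated molecules, by 0.1 kcal/mol, which counts as about the same, both in electronic energy in the gas phase. With it goes a reaction energy in electronic energy between the separate, relaxed molecules of the two sides at PBE0-D3(BJ)/def2-TZVP//B3LYP-D3(BJ)/def2-SVP in the gas phase that comes to -52.4 kcal/mol.

One level remains. What does it give for the reaction energy, and what for the barrier? The single points yield a reaction energy in electronic energy between the separate, relaxed molecules of the two sides at ωB97X-D/6-311+G(d,p)//B3LYP-D3(BJ)/def2-SVP in the gas phase that comes to -50.2 kcal/mol. For the climb I note a barrier in electronic energy above the separated molecules at ωB97X-D/6-311+G(d,p)//B3LYP-D3(BJ)/def2-SVP in the gas phase that comes to 15.5 kcal/mol. I close with the shift: set against B3LYP-D3(BJ)/def2-SVP, ωB97X-D/6-311+G(d,p)//B3LYP-D3(BJ)/def2-SVP raises the barrier, counted from the separated molecules, by 5.4 kcal/mol, both in electronic energy in the gas phase.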